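Notes to self on `CCC(=O)[C:5]#[C:1][CH2:3][O:7][CH:8]=[CH2:2]>>CCC(=O)[C:5]([CH2:2][CH:8]=[O:7])=[C:1]=[CH2:3]`. Start with what sits where. C5 is one alkyne carbon and carries the propanoyl ketone; C1 is the other alkyne carbon and is bonded to the methylene C3. C3 hangs on the ether oxygen O7, and O7 carries a vinyl group, C8 and the terminal C2. Chain the atoms C2, C8, O7, C3, C1, C5 and the reacting atoms make a ring of six atoms at the transition state. C2-C5 forms and O7-C3 breaks. C8-O7 rises to a double bond, giving the aldehyde; C3-C1 rises to a double bond, giving the allene end. C2-C8 drops to a single bond, and C1-C5 drops from a triple to a double bond.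

Before any numbers, the blind view. The forecaster reasoned that the ketone on C5 would make the alkyne easier for C2 to attack. It reasoned that conjugation of the developing allene with the carbonyl should bring the barrier under that of an unactivated case. For the reaction energy, the forecaster argued that the new carbonyl should be a strong driving force, but that ending in a cumulated allene should keep the energy release moderate.

Convention for everything below: energies are given in electronic energy at ωB97M-V/def2-TZVP//B3LYP-D3(BJ)/def2-SVP in the gas phase, unless something else is named, and a barrier is counted from the reactant at its lowest located minimum. For this saddle point the calculation finds a barrier of 27.0 kcal/mol in electronic energy above the reactant at its lowest located minimum at ωB97M-V/def2-TZVP//B3LYP-D3(BJ)/def2-SVP in the gas phase. The blind forecast of 26.0 kcal/mol for the barrier in electronic energy above the reactant at its lowest located minimum at ωB97M-V/def2-TZVP//B3LYP-D3(BJ)/def2-SVP in the gas phase lies 1.0 kcal/mol under the calculated value and counts as a hit. The product side comes with a reaction energy in electronic energy between the separate, relaxed molecules of the two sides at ωB97M-V/def2-TZVP//B3LYP-D3(BJ)/def2-SVP in the gas phase that comes to -25.9 kcal/mol. On that quantity, the blind forecast of -17.0 kcal/mol for the reaction energy in electronic energy between the separate, relaxed molecules of the two sides at ωB97M-V/def2-TZVP//B3LYP-D3(BJ)/def2-SVP in the gas phase lies 8.9 kcal/mol over the calculated value.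

Now the same saddle point in other kinds of energy. With zero-point energy, going from electronic energy to electronic energy with zero-point energy at B3LYP-D3(BJ)/def2-SVP in the gas phase moves the barrier, counted from the reactant at its lowest located minimum, by 0.8 kcal/mol, which counts as about the same. The enthalpy of activation is the difference in enthalpy between the saddle point and the reactant, meaning electronic energy plus zero-point and thermal terms. Here going from electronic energy to enthalpy at B3LYP-D3(BJ)/def2-SVP in the gas phase lowers the barrier, counted from the reactant at its lowest located minimum, by 1.5 kcal/mol, and the number to quote is a barrier of 25.5 kcal/mol in enthalpy above the reactant at its lowest located minimum at ωB97M-V/def2-TZVP//B3LYP-D3(BJ)/def2-SVP in the gas phase. The harmonic treatment yields a barrier of 28.0 kcal/mol in free energy (harmonic, 1 atm) above the reactant at its lowest located minimum at ωB97M-V/def2-TZVP//B3LYP-D3(BJ)/def2-SVP in the gas phase. Treating the low modes after Grimme leaves a barrier of 27.3 kcal/mol in free energy (low modes after Grimme, 1 atm) above the reactant at its lowest located minimum at ωB97M-V/def2-TZVP//B3LYP-D3(BJ)/def2-SVP in the gas phase. Changing the standard state gives a barrier of 27.3 kcal/mol in free energy (low modes after Grimme, 1 M) above the reactant at its lowest located minimum at ωB97M-V/def2-TZVP//B3LYP-D3(BJ)/def2-SVP in the gas phase.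

Next, the same geometries at other levels: the barrier in electronic energy above the reactant at its lowest located minimum in the gas phase, always with the saddle point and the minima on both sides as optimised at B3LYP-D3(BJ)/def2-SVP, comes to 23.0 kcal/mol at B3LYP-D3(BJ)/def2-SVP, 24.4 kcal/mol at B3LYP/6-31G(d), 21.6 kcal/mol at PBE0-D3(BJ)/def2-SVP, 26.6 kcal/mol at ωB97X-D/6-311+G(d,p) and 27.0 kcal/mol at ωB97M-V/def2-TZVP. As shifts: set against B3LYP-D3(BJ)/def2-SVP, B3LYP/6-31G(d)//B3LYP-D3(BJ)/def2-SVP raises the barrier, counted from the reactant at its lowest located minimum, by 1.4 kcal/mol, both in electronic energy in the gas phase. Then set against B3LYP-D3(BJ)/def2-SVP, PBE0-D3(BJ)/def2-SVP//B3LYP-D3(BJ)/def2-SVP lowers the barrier, counted from the reactant at its lowest located minimum, by 1.3 kcal/mol, both in electronic energy in the gas phase. Also set against B3LYP-D3(BJ)/def2-SVP, ωB97X-D/6-311+G(d,p)//B3LYP-D3(BJ)/def2-SVP raises the barrier, counted from the reactant at its lowest located minimum, by 3.7 kcal/mol, both in electronic energy in the gas phase.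

Solvent models to finish. For acetonitrile, going from the gas phase to the SMD (solvation model based on density) continuum model of acetonitrile at B3LYP-D3(BJ)/def2-SVP, in electronic energy, moves the barrier, counted from the reactant at its lowest located minimum, by 0.2 kcal/mol, which counts as about the same. For toluene, going from the gas phase to the SMD (solvation model based on density) continuum model of toluene at B3LYP-D3(BJ)/def2-SVP, in electronic energy, moves the barrier, counted from the reactant at its lowest located minimum, by 0.1 kcal/mol, which counts as about the same.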